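What happens to the bonds in `C[B:5](C)[CH2:4][C:3](C)=[O:9]>>C[B:5](C)[O:9][C:3](C)=[CH2:4]`, and how far does the barrier of this step depend on the kind of calculation?

The bond to make is B5-O9, and the bond to break is B5-C4. As drawn, from left to right, this step is a 1,3-shift of boron from carbon to oxygen in an alpha-boryl ketone. Start with the molecule on the left. Its boron, B5, carries three carbon substituents: two methyl groups and the methylene carbon C4. No oxygen is attached to B5 here. C4 bears two hydrogens and joins B5 to the carbonyl carbon C3. C3 also carries a methyl group, and it is double-bonded to the carbonyl oxygen O9, which has no other partner. The chain of reacting atoms runs B5, C4, C3, O9, so boron and oxygen stand at its two ends, with two carbons between them. The molecule is neutral, and no atom in it is drawn with a formal charge. Four bonds change in all. Besides the two at boron, two lie along the carbon skeleton and the carbonyl group: C4-C3, a single bond as drawn, rises to a double bond, and C3-O9 drops to a single bond. The two methyl groups on B5 and the methyl group on C3 take no part in these changes: each stays on its atom. On the right stands the boron enolate: the new B5-O9 bond links boron to oxygen, O9 now bears both B5 and C3, and C4 is a terminal methylene carbon, free of boron. B5 has three substituents again, now two methyl groups and O9.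

On geometries from B3LYP-D3(BJ)/def2-SVP throughout: electronic energies in the gas phase, with barriers from the reactant at its lowest located minimum. At M06-2X/def2-TZVP this step's barrier is 8.3 kcal/mol, at ωB97M-V/def2-TZVP 8.4 kcal/mol: a move by +0.1 kcal/mol. Among the 50 steps of its class computed alike the median move is +0.5 kcal/mol; between +0.1 kcal/mol and +1.0 kcal/mol lie eight of ten: this step lies at the lower edge of that span. The class's median move, +0.5 kcal/mol, is small: what counts on a next step of this class computed alike is the allowance: the barrier at M06-2X/def2-TZVP with the median added came within 0.5 kcal/mol of the barrier at ωB97M-V/def2-TZVP in eight of ten or more of these steps. For this step too the sum came within the allowance: 8.8 kcal/mol, 0.4 kcal/mol from its barrier at ωB97M-V/def2-TZVP; with nothing added the two barriers lie 0.1 kcal/mol apart; this step is one of the 50 steps counted.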